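`Clc1ccc(/[CH:8]=[S+:1]/[O-:2])cc1.C[C:4]#[CH:5]>>C[C:4]1=[CH:5][C@H:8](c2ccc(Cl)cc2)[S:1][O:2]1`

`CC(C)/[CH:8]=[S+:1]/[O-:2].C[C:4]#[CH:5]>>CC(C)[C@H:8]1[S:1][O:2][C:4](C)=[CH:5]1`

Taken from left to right as drawn, the one reaction is a 1,3-dipolar cycloaddition of a sulfine (a thiocarbonyl oxide) to an alkyne and so is the other.

In both reactions the alkyne partner is propyne, with its methyl group on C4 and a hydrogen on C5, and the sulfine has the same chain of atoms: C8 doubly bonded to S1, which bears a positive formal charge, and S1 bonded to O2, which bears a negative one. The left-hand side of each member holds these two separate molecules. The right-hand side of each is one neutral molecule containing a five-membered ring of C8, S1, O2, C4 and C5. Two bonds are new on the right: C8-C5 and O2-C4. C8-S1 drops to a single bond, the triple bond C5-C4 is a double bond on the right, and the formal charges on S1 and O2 are gone. The one group changed is the group on C8: 4-chlorophenyl in the 4-chlorophenyl member, isopropyl in the isopropyl member. On both sides it stands directly on C8, an atom whose bonds change. The left-hand side has it on the carbon doubly bonded to S1, and the right-hand side on the ring carbon joined to S1 and C5. The chlorine stands at the para position of the benzene ring of the 4-chlorophenyl group.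

Either member's reaction energy is a difference between the separate, relaxed molecules of the two sides: right-hand side less left-hand side; only the level changes; the reaction energies stay electronic and in the gas phase; at neither level is a structure relaxed again: reactants and products stand as optimised at B3LYP-D3(BJ)/def2-SVP; reaction energies are ranked with their signs, the more negative being the lower, and not ranked at 1.0 kcal/mol or less apart.

At B3LYP-D3(BJ)/def2-SVP the reaction energy of the 4-chlorophenyl member is -62.5 kcal/mol and that of the isopropyl member -66.8 kcal/mol; the difference comes to 4.3 kcal/mol, and the lower value belongs to the isopropyl member.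

The 4-chlorophenyl member has a reaction energy of -53.5 kcal/mol at ωB97M-V/def2-TZVP, the isopropyl member one of -54.2 kcal/mol; neither is named as the lower, since 0.7 kcal/mol is too close to call.

The isopropyl member's reaction energy less the 4-chlorophenyl member's equals the energy of an exchange on paper, in which the isopropyl member's reaction runs forwards and the 4-chlorophenyl member's backwards.

As the level changes, the 4-chlorophenyl member's reaction energy shifts by +9.0 kcal/mol, the isopropyl member's by +12.6 kcal/mol; that takes the difference from -4.3 kcal/mol to -0.7 kcal/mol: a change of 3.6 kcal/mol.

The count for this class covers 566 pairs built from 461 reactions: 0.6 kcal/mol is the median size of a difference's change, 11.6 kcal/mol that of a reaction energy's shift; in eight pairs out of ten the change is 1.8 kcal/mol or less; ranking is possible at B3LYP-D3(BJ)/def2-SVP for 435 pairs: at ωB97M-V/def2-TZVP the ranking comes out the same in 374, opposite in none, too close to call in 61; this pair was itself counted.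

In the case of one more pair from this class, the difference at ωB97M-V/def2-TZVP can be put equal to the one at B3LYP-D3(BJ)/def2-SVP, a rule that is off by 1.8 kcal/mol or less eight times out of ten; the lower member stays the lower in 374 of 435 pairs that can be ranked; one reaction energy alone shifts by 11.6 kcal/mol in the median, at least double the 0.6 kcal/mol of a difference; the 1.8 kcal/mol reflects how the differences scatter, not how accurate either level is.

Held against that rule, this pair's difference changes by 3.6 kcal/mol, outside the rule's 1.8 kcal/mol; the isopropyl member lies lower at B3LYP-D3(BJ)/def2-SVP, while at ωB97M-V/def2-TZVP no lower member can be named.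

How often such an estimate holds was counted on some computed cases of the class; for further cases it may hold less often.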